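`COC(=O)[C:6]#[N+:2][N-:8]C.C=[C:9]=[CH2:3]`

Notes to self on the nitrile imine plus allene cycloaddition. The ring in which the bonds change has five atoms: C6, N2 and N8 from `COC(=O)[C:6]#[N+:2][N-:8]C`, and C9 and C3 from `C=[C:9]=[CH2:3]`. In the dipole C6 carries the methyl ester group and is drawn with a triple bond to N2, which bears the formal positive charge. N8 bears the formal negative charge and a methyl group. In the allene C9 is the central carbon and C3 is a methylene end; the other methylene end stays outside the ring.

Reading off the product `C=[C:9]1[C:6](C(=O)OC)=[N:2][N:8](C)[CH2:3]1`: C6-C9 forms and N8-C3 forms, and these two close the ring. C6-N2 drops to a double bond. C9-C3 drops to a single bond. The untouched double bond of the allene ends up as the methylene group hanging off C9, next to the carbon with the ester.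

Questions to carry along the path. Where in the stretch of bond changes does the transition state lie? How far have the two new bonds come there, and does either of them have a lead? Does the path show any stop on the way? How high is the climb?

Two conventions, then the walk. For all that concerns how far a bond has come, by bond order is meant the Wiberg bond order in the IAO basis. For the energies, barriers are counted from the complex of the two partners; unless something else is named they are given in electronic energy, in the gas phase, at B3LYP-D3(BJ)/def2-SVP.

Look at the two gaps between the partners, the carbon-carbon one at the ester end of the dipole and the nitrogen-carbon one at the methyl end. 25% into the stretch of the path in which the bonds change, the electronic energy at B3LYP-D3(BJ)/def2-SVP in the gas phase stands at 11.6 kcal/mol above the complex of the two partners; C6-C9 is 2.35 Å long (bond order 0.22), N8-C3 is 2.47 Å long (0.18).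

That point sits close to the top, so the location question comes up right here. In the calculation, the transition state lies at 27% of the stretch of the path in which the bonds change. By that measure, judged by how far the bond changes have come, the transition state is early. On the comparison of the two new bonds at the saddle point, C6-C9 and N8-C3 are about equally far along at the transition state.

Next thing to check: the same two gaps further along, and where the energy stands relative to the complex once the bond orders have moved. 51% into the stretch of the path in which the bonds change, the electronic energy at B3LYP-D3(BJ)/def2-SVP in the gas phase stands at 1.1 kcal/mol above the complex of the two partners; C6-C9 is 1.98 Å long (bond order 0.63), N8-C3 is 2.25 Å long (0.50).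

For the midpoints of the two new bonds taken one by one, C6-C9 is half changed at 46% of the stretch of the path in which the bonds change, and N8-C3 is half changed at 50% of that stretch.

On the question of a stop along the way, the path runs in one stage.

That leaves the height of the climb. The optimised saddle point corresponds to an 11.6 kcal/mol barrier in electronic energy above the complex of the two partners at B3LYP-D3(BJ)/def2-SVP in the gas phase. A single-point energy on the same geometries gives a 13.8 kcal/mol barrier in electronic energy above the complex of the two partners at ωB97M-V/def2-TZVP//B3LYP-D3(BJ)/def2-SVP in the gas phase.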